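`O=[C:8]1[O:7][CH2:5][C@H:4]1C(F)(F)F>>O=[C:8]=[O:7].FC(F)(F)[CH:4]=[CH2:5]`

`O=[C:8]1[O:7][CH2:5][C@H:4]1c1ccccn1>>O=[C:8]=[O:7].c1ccc([CH:4]=[CH2:5])nc1`

Read from left to right, both reactions drawn here are of one class: each is a loss of carbon dioxide from a beta-lactone ([2+2] cycloreversion to an alkene).

The trifluoromethyl member and the 2-pyridyl member start from the same four-membered ring, made up of C4, C5, O7 and C8. C8 is a carbonyl carbon, bonded to an exocyclic oxygen and to the ring oxygen O7, and the ring is a cyclic ester. O7 is joined to the methylene carbon C5, C5 to C4, and C4 to C8. In each member two ring bonds break in the same step, C4-C8 and C5-O7, and no bond forms between atoms that are unbonded in the reactant. C4-C5 rises to a double bond, and O7-C8 rises to a double bond. The one group that is changed sits on C4, an atom that loses its bond to C8. In the trifluoromethyl member, C4 carries a carbon bearing three fluorine atoms. In the 2-pyridyl member, C4 carries a six-membered ring of five carbons and one nitrogen, attached through the carbon next to that nitrogen. C8 and O7 leave with the exocyclic oxygen as carbon dioxide, the same product in each member. C4 and C5 remain as an alkene, with C5 as its methylene end and the varied group on C4.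

A gap is called only where it is larger than 1.0 kcal/mol; both members' barriers are counted from the reactant at its lowest located minimum; the barriers are given in electronic energy, all of them at B3LYP-D3(BJ)/def2-SVP; the energies in both media rest on the geometries optimised in the gas phase.

The trifluoromethyl member's barrier stands at 39.9 kcal/mol and the 2-pyridyl member's at 36.6 kcal/mol in the gas phase: the two lie 3.3 kcal/mol apart, and the 2-pyridyl member has the lower barrier.

In a conductor-like polarizable continuum model of acetonitrile one finds a barrier of 39.6 kcal/mol for the trifluoromethyl member and of 36.1 kcal/mol for the 2-pyridyl member; between the two lies a gap of 3.5 kcal/mol, the 2-pyridyl member being the lower.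

With the change of medium the trifluoromethyl member's barrier moves by -0.3 kcal/mol and the 2-pyridyl member's by -0.5 kcal/mol; the gap, the 2-pyridyl member's barrier less the trifluoromethyl member's, goes from -3.3 kcal/mol to -3.5 kcal/mol: a move of 0.2 kcal/mol.

For the 196 pairs counted in this class, which 106 reactions make up, 4.3 kcal/mol is the median size of a barrier's move and 1.4 kcal/mol that of a gap's; eight of ten gaps move by 3.1 kcal/mol or less; 151 of the pairs have a gap that is called in the gas phase: in the conductor-like model of acetonitrile the order is kept in 140 of these, turned round in none and too close to call in 11; this pair is among those counted.

If a further pair of this class is in question, the gap in the gas phase stands for the gap in the conductor-like model of acetonitrile, give or take 3.1 kcal/mol in eight cases of ten; the barriers themselves move at least twice as far: 4.3 kcal/mol in the median against 1.4 kcal/mol; these numbers leave aside how near the continuum model comes to the truth.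

Worked on this pair: a move of 0.2 kcal/mol, within the allowance of 3.1 kcal/mol; the order of the two holds, with the 2-pyridyl member the lower in the gas phase as in the conductor-like model of acetonitrile.

How often such an estimate holds was counted on some computed cases of the class; for further cases it may hold less often.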